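In `C1CCC(/[CH:3]=[CH:2]/[CH:8]=[CH:9]\[CH:5]=[CH2:7])C1>>C1CCC([C@H:3]2[CH2:7][CH:5]=[CH:9][CH:8]=[CH:2]2)C1` one bond has to be made, C7-C3, and five others have to change their order: C5-C9, C8-C2, C7-C5, C9-C8 and C2-C3. As drawn, from left to right, this step is a 6 pi electrocyclic ring closure.

On the left stands an open chain of six carbons in the order C3, C2, C8, C9, C5, C7, with three double bonds in a row and a single bond between each neighbouring pair of them. C2-C3 is the double bond at the substituted end, C9-C8 the one in the middle, and C7-C5 the one at the bare end. C8-C2 and C5-C9 are the two single bonds that link them. C7 is a methylene end: it carries two hydrogens and its neighbour C5. C3 carries one hydrogen and a cyclopentyl group, a saturated five-membered ring joined to the chain through one of its carbons. C2, C8, C9 and C5 each carry one hydrogen. As drawn, the C2-C3 double bond is trans, with the cyclopentyl group and C8 on opposite sides. The C9-C8 double bond is cis, with C2 and C5 on the same side. The molecule is a pure hydrocarbon with no formal charges, and the bonds of the cyclopentyl ring read the same on both sides of the arrow.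

Making the ring means joining the two chain ends. C7-C3 forms. C7-C5 drops to a single bond, C9-C8 drops to a single bond and C2-C3 drops to a single bond. C5-C9 rises to a double bond and C8-C2 rises to a double bond. Every hydrogen stays on its carbon, so the two sides are isomers. New on the right is a six-membered carbon ring, a cyclohexadiene, with its two double bonds in a row, and a saturated C3 that bears one hydrogen, the cyclopentyl group, C2 and C7 and is drawn as a stereocentre.

Counted from the reactant at its lowest located minimum; in this class one molecule passes through the saddle point; all at B3LYP-D3(BJ)/def2-SVP, geometries and harmonic frequencies too, as an ideal gas at 298.15 K and 1 atm. A Gibbs free energy of activation adds to the electronic barrier the changes in zero-point energy, thermal enthalpy and, times minus the temperature, entropy. 28.6 kcal/mol in electronic energy, 30.5 kcal/mol in free energy: a correction of +1.9 kcal/mol. The entropy term alone comes to +2.8 kcal/mol: a single molecule keeps its translation and nearly all its rotation on the way to the saddle point. Four in five of 173 counted reactions of the class show a correction from 0.0 kcal/mol to +1.3 kcal/mol, median +0.8 kcal/mol; here it lies over that range. Among these reactions a correction of +0.8 kcal/mol brought the electronic barrier to the one in free energy, within a margin of 0.8 kcal/mol, in at least four cases in five. 28.6 kcal/mol plus 0.8 kcal/mol makes 29.4 kcal/mol; computed: 30.5 kcal/mol; the gap, 1.1 kcal/mol, lies outside the margin.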